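The bonds that have to be made and broken are named by the atom labels of the drawn step: `FC(F)(F)[C:5](=[CH2:3])/[CH:6]=[CH:8]/CCC/[CH:2]=[CH:4]/C(F)(F)F>>FC(F)(F)[C:5]1=[CH:6][C@H:8]2CCC[C@H:2]2[C@H:4](C(F)(F)F)[CH2:3]1`. As drawn, from left to right, this step is an intramolecular Diels-Alder reaction. Two bonds form, C3-C4 and C8-C2, and no bond breaks outright. C3-C5, C6-C8 and C4-C2 each drop to a single bond, and C5-C6 rises to a double bond. The reactant is an open chain. Its diene runs over C3, C5, C6 and C8, its alkene consists of C2 and C4, and a chain of three methylene groups links C8 to C2. On the diene, C3 is a methylene end with two hydrogens, C5 bears a trifluoromethyl group and no hydrogen, and C6 and C8 bear one hydrogen each. On the alkene, C2 bears one hydrogen, and C4 bears one hydrogen and the other trifluoromethyl group. The double bonds C6-C8 and C4-C2 are both drawn trans in the reactant. The product is bicyclic: a six-membered ring of C3, C5, C6, C8, C2 and C4 shares the C8-C2 bond with a five-membered ring that holds the three methylene groups. In the product, C8, C2 and C4 are drawn as stereocentres. Reaction energies are differences between the reactant and the product, each at its lowest located minimum; the comparison is of electronic energies in the gas phase; both levels are run on one set of geometries, from B3LYP-D3(BJ)/def2-SVP. From B3LYP-D3(BJ)/def2-SVP to ωB97M-V/def2-TZVP this step's reaction energy goes from -39.1 kcal/mol to -41.9 kcal/mol: the reaction energy shifts by -2.8 kcal/mol. Within the class, over 360 counted steps, the same change of level shifts the reaction energy by -3.7 kcal/mol in the median, by -4.9 kcal/mol to -2.0 kcal/mol in eight of ten; this step, one of those counted, lies inside that span. With a further step of this class in hand, the reaction energy at ωB97M-V/def2-TZVP is estimated as the one at B3LYP-D3(BJ)/def2-SVP less 3.7 kcal/mol, allowing 1.7 kcal/mol, as far as that span reaches from the median; such a margin covers the move from one level to the other and says nothing of the error left at the second. For this step the rule yields -39.1 kcal/mol less 3.7 kcal/mol, that is -42.8 kcal/mol; at ωB97M-V/def2-TZVP the calculation gives -41.9 kcal/mol; the difference, 0.9 kcal/mol, is inside the margin.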